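On the board go two starting structures: `C=[C:6]=[C:5]([C-:12]=[NH2+:3])[C:10](N)=O`, and beside it `CC(N)(N)[C:9](=[O:2])[CH2:11][OH:13]`. Under them, in the same order, we write the two products, `C=[C:6]=[C:5]=[C:12]([C:10](N)=O)[NH2:3]` and `CC(N)(N)[CH:9]([OH:2])[CH:11]=[O:13]`. The left-hand column is the first reaction and the right-hand column is the second reaction.

Take the first reaction's reactant and walk along it from the unlabelled end. A terminal methylene carbon is doubly bonded to C6, and C6 is doubly bonded to C5, which gives an allene with C5 at its other end. C5 then carries two substituents. One is C10, the carbonyl carbon of a primary amide group, with its oxygen and its amino nitrogen attached. The other is C12, a carbon that bears no hydrogen and is drawn with a formal negative charge. C12 has a double bond to N3, and N3, with two hydrogens on it, is drawn with a formal positive charge.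

Now the bottom of the column. The methylene carbon, C6, C5 and C12 stand in a chain of four carbons strung on three consecutive double bonds. C12 ends that chain and bears two groups: N3, now a neutral amino group, and C10 with the whole amide attached. What has happened is plain from the two drawings. C10-C5 breaks and C10-C12 forms, one bond of each kind, and the amide group has crossed from one carbon to its neighbour. C12-N3 drops to a single bond. C12-C5 rises to a double bond. C5-C6 is drawn double on both sides of the arrow. The two formal charges of the reactant are gone from the product, and what stands there at the end that was absent at the start is an unbroken run of three double bonds with an amino group on its terminal carbon. At the saddle point three of the five named atoms form a ring, and a bond that changes lies outside it. The three that the drawings point to are C10 and the two carbons it travels between, C5 and C12.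

Turn to the second reaction's reactant. A saturated carbon bears a methyl group and two amino groups, and that carbon is joined to C9. C9 is a ketone carbon, doubly bonded to O2. On its other side stands C11, a methylene carbon with H11 as one of its two hydrogens, and C11 carries the hydroxyl oxygen O13, with H13 on it. The bottom of this column has the same carbon skeleton with its oxygen functions exchanged. C9 now bears the former H11 and a hydroxyl group made of O2 and the former H13. C11 is an aldehyde carbon, doubly bonded to O13, with one hydrogen remaining. A ketone with a hydroxyl group on the neighbouring carbon has become an aldehyde with a hydroxyl group on the neighbouring carbon. Two bonds break, C11-H11 and O13-H13. Two bonds form, C9-H11 and O2-H13. C11-O13 rises to a double bond. C9-O2 drops to a single bond. H11 crosses from carbon to carbon and H13 crosses from oxygen to oxygen. At the saddle point the reacting atoms form a ring of six atoms: C9, O2, H13, O13, C11 and H11. The methyl group and the two amino groups keep every bond they have, and they stand outside all of the change.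

Now we set the two columns side by side. Each is a rearrangement of one molecule, with the same atoms on both sides of its arrow. Each has a carbonyl group at both ends of its arrow, the amide in the first reaction, a ketone and then an aldehyde in the second reaction. The first reaction moves a carbon group and leaves every hydrogen on the atom that carried it. The second reaction moves two hydrogens and leaves the heavy atoms joined as they were, with only the orders of two of their bonds changed. The first reaction starts from a structure with formal charges, and the second reaction from one that has none. Their rings at the saddle point differ as well, in size and in which atoms stand in them.

Across the two arrows, in the second reaction a hydrogen is among the atoms whose bonds form or break, in the first reaction none is; both start from one molecule and end as one; the two are paired because their electronic barriers lie within 5.0 kcal/mol, their heavy atoms within three, they share no molecule and are not of one class.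

Each barrier is counted from the minimum at the reactant end of the path; all stand at ωB97M-V/def2-TZVP on geometries from B3LYP-D3(BJ)/def2-SVP in the gas phase. A frequency calculation at B3LYP-D3(BJ)/def2-SVP gives the zero-point and thermal terms; the temperature is 298.15 K.

For the first reaction, in kcal/mol: 44.3 in electronic energy, 42.5 with zero-point energy, 42.6 as an enthalpy, 42.8 as a free energy (harmonic, 1 atm), 42.6 as a free energy (low modes after Grimme, 1 M).

The second reaction's barrier in kcal/mol: electronic energy 44.4; with zero-point energy 40.4; enthalpy 40.0; free energy (harmonic, 1 atm) 41.0; free energy (low modes after Grimme, 1 M) 40.8.

Back on the board, the amide nitrogen keeps its two hydrogens on both sides of the first arrow, and the methyl group and the two amino groups ride through the second arrow unchanged.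

A move of the standard state from 1 atm to 1 M changes neither free-energy barrier: one species goes in and one saddle point comes out in each reaction. The low modes' treatment after Grimme moves the first reaction's barrier by -0.2 and the second's by -0.2 kcal/mol in the last step, apart from the standard state.

The two barriers, within 1.0 kcal/mol of each other in electronic energy, lie 1.8 kcal/mol apart in free energy (low modes after Grimme, 1 M), the first reaction's the higher. Step by step, the first reaction's barrier less the second's changes by +2.2 with zero-point energy, by +0.5 on the way to enthalpy, by -0.8 on the way to free energy and by 0.0 kcal/mol in the last step: together +1.9 kcal/mol, from -0.1 kcal/mol in electronic energy to +1.8 kcal/mol in free energy (low modes after Grimme, 1 M); a plus raises the first reaction's barrier against the second's. Of the four steps zero-point energy moves the gap most; among pairs of this kind (a hydrogen at the changing bonds in one reaction alone; both from one molecule to one) drawn as this one is, computed alike, in which one step leads at all, it is that step in 74 of every 100; what zero-point energy gives, the step to free energy takes back in part. Adding zero-point energy moves the second reaction's barrier by -4.0 and the first reaction's by -1.8 kcal/mol: the second reaction's step is the lower by 2.2 kcal/mol.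

C11-H11, a bond that breaks in the second reaction, sits on C11, the methylene carbon that stands between the ketone carbon C9 and the hydroxyl oxygen O13. Above 2,500 cm-1 the first reaction has six modes in the reactant and six at the saddle point, the second ten and eight; in both the first count equals the number of bonds to hydrogen atoms; C11-H11 and O13-H13, the two bonds to hydrogen that break in the second reaction, stand beside two such modes that are missing at its saddle point; the first reaction has no bond to hydrogen that breaks and keeps every such mode.

Between the carbon shift and the double hydrogen transfer, the modes above 2,500 cm-1 move the first reaction's barrier by +0.2 and the second's by -9.4 kcal/mol: the second reaction's part is the lower by 9.6 kcal/mol; all other modes together move the first's by -2.0 and the second's by +5.4 kcal/mol.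

Our pair has hydrogens moving in one drawing alone, and as in 79 of 100 pairs of this kind, the reaction with a hydrogen among the atoms whose bonds form or break has the lower zero-point step; this share is counted over all pairs of the kind, and asks only which zero-point step is the lower. The modes above 2,500 cm-1 are the stretches of the bonds to hydrogen; in the second reaction the two bonds to hydrogen that break have no such stretch at the saddle point, and these stretches' zero-point energy comes off the barrier; all other modes together take back 7.4 kcal/mol of the 9.6 kcal/mol that the modes above 2,500 cm-1 put between the two zero-point steps.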